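A: Before any number, the groups in `C[SiH2:8][CH2:6]/[CH:1]=[CH:5]/c1ccc(Br)cc1>>C[SiH2:8][C@@H:5](c1ccc(Br)cc1)[CH:1]=[CH2:6]`. Si8 carries a methyl group and two hydrogens and sits on the methylene end C6. C5, at the other end of the double bond, carries a benzene ring with a bromine para to the chain.

B: And on the right-hand side?

A: Si8 stands on C5, which now bears the ring, the silyl group and a vinyl group. The Si8-C5 bond forms and the Si8-C6 bond breaks; C1-C5 drops to a single bond and C6-C1 rises to a double bond.

A: As drawn, from left to right, this step is a 1,3-silyl shift of an allylsilane.

B: How high is the barrier, and which number do we mean by "the barrier"? Does the kind of energy move it? Does the level?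

A: Barriers are counted from the reactant at its lowest located minimum; unless something else is named they are given in electronic energy, in the gas phase, at ωB97M-V/def2-TZVP//B3LYP-D3(BJ)/def2-SVP. On that footing the calculation has a barrier of 48.4 kcal/mol in electronic energy above the reactant at its lowest located minimum at ωB97M-V/def2-TZVP//B3LYP-D3(BJ)/def2-SVP in the gas phase.

B: Then zero-point energy?

A: That term gives a barrier of 47.3 kcal/mol in electronic energy with zero-point energy above the reactant at its lowest located minimum at ωB97M-V/def2-TZVP//B3LYP-D3(BJ)/def2-SVP in the gas phase. Going from electronic energy to electronic energy with zero-point energy at B3LYP-D3(BJ)/def2-SVP in the gas phase lowers the barrier, counted from the reactant at its lowest located minimum, by 1.1 kcal/mol.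

B: Enthalpy?

A: Here the step shows a barrier of 46.9 kcal/mol in enthalpy above the reactant at its lowest located minimum at ωB97M-V/def2-TZVP//B3LYP-D3(BJ)/def2-SVP in the gas phase. Going from electronic energy to enthalpy at B3LYP-D3(BJ)/def2-SVP in the gas phase lowers the barrier, counted from the reactant at its lowest located minimum, by 1.5 kcal/mol.

B: What exactly is the free energy of activation?

A: The free energy of activation is the free energy of the transition state minus that of the reactant. The step has a barrier of 48.6 kcal/mol in free energy (harmonic, 1 atm) above the reactant at its lowest located minimum at ωB97M-V/def2-TZVP//B3LYP-D3(BJ)/def2-SVP in the gas phase. Going from electronic energy to free energy (harmonic, 1 atm) at B3LYP-D3(BJ)/def2-SVP in the gas phase moves the barrier, counted from the reactant at its lowest located minimum, by 0.2 kcal/mol, which counts as about the same.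

B: And the low modes?

A: Their treatment gives a barrier of 48.0 kcal/mol in free energy (low modes after Grimme, 1 atm) above the reactant at its lowest located minimum at ωB97M-V/def2-TZVP//B3LYP-D3(BJ)/def2-SVP in the gas phase. Going from electronic energy to free energy (low modes after Grimme, 1 atm) at B3LYP-D3(BJ)/def2-SVP in the gas phase moves the barrier, counted from the reactant at its lowest located minimum, by 0.4 kcal/mol, which counts as about the same.

B: The standard state?

A: The step carries a barrier of 48.6 kcal/mol in free energy (harmonic, 1 M) above the reactant at its lowest located minimum at ωB97M-V/def2-TZVP//B3LYP-D3(BJ)/def2-SVP in the gas phase. With the other treatment of the low modes it carries a barrier of 48.0 kcal/mol in free energy (low modes after Grimme, 1 M) above the reactant at its lowest located minimum at ωB97M-V/def2-TZVP//B3LYP-D3(BJ)/def2-SVP in the gas phase.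

B: Now the same geometries at other levels.

A: The barrier in electronic energy above the reactant at its lowest located minimum in the gas phase, always with the saddle point and the minima on both sides as optimised at B3LYP-D3(BJ)/def2-SVP, comes to 48.8 kcal/mol at B3LYP-D3(BJ)/def2-SVP, 49.1 kcal/mol at B3LYP-D3(BJ)/6-31G(d), 46.5 kcal/mol at M06-2X/def2-TZVP, 45.0 kcal/mol at PBE0-D3(BJ)/def2-TZVP and 48.4 kcal/mol at ωB97M-V/def2-TZVP.

B: How does each stand against the geometry's own level?

A: Keeping the functional, going from B3LYP-D3(BJ)/def2-SVP to B3LYP-D3(BJ)/6-31G(d)//B3LYP-D3(BJ)/def2-SVP, in electronic energy in the gas phase, moves the barrier, counted from the reactant at its lowest located minimum, by 0.3 kcal/mol, which counts as about the same. Changing the functional as well, going from B3LYP-D3(BJ)/def2-SVP to M06-2X/def2-TZVP//B3LYP-D3(BJ)/def2-SVP, in electronic energy in the gas phase, lowers the barrier, counted from the reactant at its lowest located minimum, by 2.3 kcal/mol. In the remaining case, going from B3LYP-D3(BJ)/def2-SVP to PBE0-D3(BJ)/def2-TZVP//B3LYP-D3(BJ)/def2-SVP, in electronic energy in the gas phase, lowers the barrier, counted from the reactant at its lowest located minimum, by 3.8 kcal/mol.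

B: Where does the step lead?

A: The step has a 6.4 kcal/mol reaction energy in electronic energy between the minima at the two ends of the path at B3LYP-D3(BJ)/def2-SVP in the gas phase.

B: The path also has a 4.4 kcal/mol reaction energy in electronic energy between the minima at the two ends of the path at ωB97M-V/def2-TZVP//B3LYP-D3(BJ)/def2-SVP in the gas phase.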